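`[CH3:7][OH:8].FC[CH:4]=[O:9]>>[CH2:7]=[O:8].FC[CH2:4][OH:9]`

`[CH3:7][OH:8].c1cc(C[CH:4]=[O:9])ccn1>>[CH2:7]=[O:8].c1cc(C[CH2:4][OH:9])ccn1`

Each of the two reactions drawn here, read from left to right, is an uncatalysed transfer of two hydrogens from an alcohol to a carbonyl group.

Same in both: the alcohol is methanol, with C7 carrying H7 and O8 carrying H8. Also the same: the aldehyde end, where C4 is double-bonded to O9 and joined to one methylene carbon. The bond changes are shared too. H7 moves from carbon to carbon: H7-C7 breaks and H7-C4 forms. H8 moves from oxygen to oxygen: O8-H8 breaks and H8-O9 forms. Across the drawing, C7-O8 rises to a double bond and C4-O9 drops to a single bond.

The one changed group sits on that methylene carbon, next to C4 and one bond away from the reacting atoms. In the fluoro member it is a fluorine atom, making the aldehyde fluoroacetaldehyde. In the 4-pyridyl member it is a pyridine ring, bonded through the ring carbon opposite the nitrogen. As drawn, that methylene carbon gains and loses no bond, and neither group has a bond that forms or breaks.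

Products: both members give formaldehyde from C7 and O8. C4 ends up as the carbinol carbon of a primary alcohol, carrying the former H7 and bonded to O9, which now carries the former H8. That alcohol is fluoroethanol in the fluoro member and pyridylethanol in the 4-pyridyl member.

Both members' barriers are counted from the separated molecules; a gap is called only where it is larger than 1.0 kcal/mol; the level B3LYP-D3(BJ)/def2-SVP and the gas phase hold for every barrier here; both kinds of energy are asked on one set of geometries, optimised at B3LYP-D3(BJ)/def2-SVP, with the harmonic frequencies from there; 298.15 K and 1 atm, ideal gas, are the conditions of the free energies; the free energy, unlike the electronic energy, counts that two separate molecules give up free motion to reach one saddle point.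

In electronic energy the calculation gives 19.6 kcal/mol for the fluoro member and 20.9 kcal/mol for the 4-pyridyl member: the two lie 1.3 kcal/mol apart, and the fluoro member has the lower barrier.

In free energy the barrier is 29.4 kcal/mol for the fluoro member and 30.8 kcal/mol for the 4-pyridyl member; between the two lies a gap of 1.4 kcal/mol, the fluoro member being the lower.

With the change of the kind of energy the fluoro member's barrier moves by +9.8 kcal/mol and the 4-pyridyl member's by +9.9 kcal/mol; with its sign, as the 4-pyridyl member's barrier less the fluoro member's, the gap reads +1.3 kcal/mol and then +1.4 kcal/mol: a move of 0.1 kcal/mol.

Over 250 counted pairs, made of 226 reactions of this class, the median size of a barrier's move is 9.8 kcal/mol, that of a gap's move 0.5 kcal/mol; 0.9 kcal/mol or less holds for eight of ten gaps; where the gap is called in electronic energy, in 136 pairs, the order holds in free energy in 110, turns in none and is too close to call in 26; this pair is among those counted.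

With a further pair of the class in view, the gap in electronic energy carries over to free energy as it is, within 0.9 kcal/mol in eight cases of ten; the barriers themselves move at least twice as far: 9.8 kcal/mol in the median against 0.5 kcal/mol; these numbers are on the change of the kind of energy alone, not on how true the harmonic treatment is.

This pair's own move of the gap, 0.1 kcal/mol, lies within the 0.9 kcal/mol of eight in ten; the fluoro member has the lower barrier in electronic energy and in free energy alike: the order holds.

How often such an estimate holds was counted on some computed cases of the class; for further cases it may hold less often.

On the same geometries the more reliable ωB97M-V/def2-TZVP gives electronic barriers of 29.0 kcal/mol for the fluoro member and 29.6 kcal/mol for the 4-pyridyl member.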